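`CC(C)[C:4]#[N+:6][O-:8].CS[CH:7]=[CH2:3]`

Notes to self on this step, so that I can rebuild it from the drawings alone.

Start with who sits where. C4 of `CC(C)[C:4]#[N+:6][O-:8]` carries an isopropyl group, and it heads a short chain C4, N6, O8, with C4-N6 drawn as a triple bond, a formal plus on N6 and a formal minus on O8. In `CS[CH:7]=[CH2:3]` a methylthio group stands on C7, and its neighbour C3 is the plain methylene end, with C7-C3 drawn as a double bond. So one partner brings a carbon end and an oxygen end, and the other brings two alkene carbons.

The step as drawn is `CC(C)[C:4]#[N+:6][O-:8].CS[CH:7]=[CH2:3]>>CS[C@H:7]1[C:4](C(C)C)=[N:6][O:8][CH2:3]1`.

Now read the product off atom by atom. C4 is bonded to C7 and O8 to C3, so the two new bonds are C4-C7 and O8-C3. The ring of the product runs C4, N6, O8, C3, C7 and back to C4: five ring atoms, one double bond. Both formal charges are gone from the drawing. The sulfur group stays on C7, right next to the ring carbon with the isopropyl group, and the ring oxygen is attached to the methylene end. C7 now has four different neighbours, hydrogen, sulfur, C3 and C4, and the product is drawn as one stereoisomer at that centre. Nothing leaves and no hydrogen moves: every atom of both partners is in the product.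

At the saddle point of this step the reacting atoms C4, N6, O8, C3 and C7 form a ring of five atoms. How high is that saddle point?

Energies are electronic, at B3LYP-D3(BJ)/def2-SVP; the barrier is counted from the complex of the two partners; each number in a solvent rests on single points at the gas-phase geometries and is set against the gas phase; 0.5 kcal/mol or less counts as about the same. The calculation gives this step a barrier of 19.1 kcal/mol in the gas phase. Acetonitrile leaves the barrier unchanged to the tenth of a kcal/mol in the conductor-like model and lowers it by 0.1 kcal/mol in SMD: both count as about the same as in the gas phase. The isopropyl group stays on C4 and the sulfur group on C7 through the whole step. Toluene leaves the barrier unchanged to the tenth of a kcal/mol in the conductor-like model and raises it by 0.2 kcal/mol in SMD: both count as about the same as in the gas phase. In the conductor-like model the barrier comes out about the same in acetonitrile and in toluene: 0.0 kcal/mol apart. Charges are IAO charges. The labelled atoms are C4, N6 and O8 of the nitrile oxide and C7 and C3 of the vinyl group: C4-C7 and O8-C3 form, C4-N6 goes from triple to double as drawn, and C7-C3 drops to a single bond. At the transition state the labelled atoms bear 0.21 e less charge, signs aside, than at the reactant end of the path. In every 100 steps computed alike whose labelled atoms bear over 0.10 e less charge, signs aside, at the transition state, acetonitrile in the conductor-like model lowers the barrier in 31, raises it in 33 and leaves it about the same in 36: this step belongs to the 36 with about the same barrier; in SMD acetonitrile leaves this step's barrier about the same.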